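Two equations go up on the board: `C[C:9](=O)[C:1](=[O:2])[NH:5]O>>C[CH:9]=O.O[N:5]=[C:1]=[O:2]`, the first reaction, and `[H]/N=[C:3](/N)[CH:13](O)[CH2:12][O:11]CC>>O[CH:13]=[CH2:12].[H]/N=[C:3](/N)[O:11]CC`, the second reaction. Going from the electronic barrier to the free-energy barrier, which stands higher, the one for the keto hydroxamic acid that sheds acetaldehyde or the one for the hydroxy amidine that sheds vinyl alcohol, and how close do the two come?

Let us walk along the first reaction atom by atom. The reactant has a chain of three carbons: a methyl group, then the ketone carbon C9, then the carbonyl carbon C1. C1 holds the carbonyl oxygen O2 and the nitrogen N5, and that makes this end an amide. N5 carries a hydroxyl group and the hydrogen H5, and the hydroxyl on nitrogen is the mark of a hydroxamic acid. We have two carbonyl groups side by side, with C1-C9 between them. Counting off the drawing, we find three bonds to hydrogen on the methyl carbon, one on N5 and one on the hydroxyl oxygen: five in all, over seven heavy atoms.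

Now the changes. The bond C9-H5 forms. The bond N5-H5 breaks, and so does C1-C9. That makes one bond formed and two broken, and the hydrogen H5 has travelled from nitrogen to carbon. N5-C1 rises to a double bond. C1-O2 is drawn double on both sides of the arrow. What stands at the end? C9 keeps its methyl group and its oxygen and now carries the former H5, which gives acetaldehyde. C1 keeps O2 and N5 and has parted from its carbon neighbour, which gives a hydroxy isocyanate: a hydroxyl on nitrogen, the nitrogen doubly bonded to C1, and C1 doubly bonded to O2. One molecule has become two, and the ketone has become an aldehyde. A carbon-hydrogen bond stands at C9 where the start had none. At the transition state four of the five named atoms form a ring: C9, C1, N5 and H5. O2 lies outside that ring, on C1.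

The second reaction asks us to read a different molecule, with nine heavy atoms against the seven we just counted. C3 is the amidine carbon: a nitrogen with one hydrogen sits on it through a double bond, and an amino group through a single bond. C3 is joined to C13, a carbon with a hydroxyl group and one hydrogen. C13 is joined to the methylene carbon C12, C12 to the ether oxygen O11, and O11 to an ethyl group. Counting bonds to hydrogen the same way, we find one on the imino nitrogen, two on the amino nitrogen, one on C13, one on the hydroxyl oxygen, two on C12 and five in the ethyl group: twelve in all.

Now the changes here. The bond C3-O11 forms. The bond C13-C3 breaks, and so does C12-O11. Again that is one bond formed and two broken. C13-C12 rises to a double bond. O11 has moved, ethyl group and all, from C12 to C3, and C3 has given up C13 in exchange. At the end C13 still holds its hydroxyl and its hydrogen, C12 still holds its two hydrogens, and the pair of them is vinyl alcohol. C3 keeps both nitrogens and now carries O11 with its ethyl group, which gives an ethyl isourea. Every hydrogen ends on the atom that held it at the start. At the transition state the reacting atoms form a ring of four: C3, C13, C12 and O11.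

Now we set the two drawings next to each other. Each starts from one molecule and ends as two. Each forms one bond and breaks two, and one of the two broken bonds in each is a carbon-carbon bond. Each has a ring of four atoms at its transition state. Each leaves a fragment with a double bond that the reactant did not have. In each, the travelling atom lands on a carbon that gives up a carbon neighbour in the same step. The ring in the first reaction holds three heavy atoms and a hydrogen; the ring in the second reaction holds four heavy atoms. What travels in the first reaction is a hydrogen; what travels in the second reaction is an oxygen with its ethyl group. The functional groups differ throughout as well: a ketone and a hydroxamic acid on one side, an amidine, an alcohol and an ether on the other. Reading the two lists of changing bonds side by side, one or more of the bonds that form or break in the first reaction end at a hydrogen atom, in the second reaction none does; both start from one molecule and end as more than one; the two are paired because their electronic barriers lie within 5.0 kcal/mol, their heavy atoms within three, they share no molecule and are not of one class.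

Each drawing now comes down to one reactant at the start of the path and one saddle point with its ring of four atoms. The level is ωB97M-V/def2-TZVP on geometries from B3LYP-D3(BJ)/def2-SVP in the gas phase throughout; each barrier is counted from the minimum at the reactant end of the path. Zero-point and thermal terms come from a frequency calculation at B3LYP-D3(BJ)/def2-SVP, at 298.15 K. On the board the hydroxamic acid stands at the left, with H5 on N5 and C1-C9 intact. From electronic energy to free energy, the first reaction's barrier in kcal/mol reads 86.6 (electronic energy), 81.1 (zero-point energy added), 81.4 (enthalpy), 80.3 (free energy, harmonic, 1 atm), 80.6 (free energy, low modes after Grimme, 1 M). The second reaction's barrier in kcal/mol: electronic energy 83.4; with zero-point energy 79.9; enthalpy 79.8; free energy (harmonic, 1 atm) 80.4; free energy (low modes after Grimme, 1 M) 80.3.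

Back at the drawings, each reactant is a single neutral molecule and each equation ends in two neutral molecules. Moving the standard state from 1 atm to 1 M leaves both free-energy barriers as they are: in each reaction one species goes in and one saddle point comes out. What is left of the last step once the standard state is set aside, about +0.2 in the first reaction and about -0.1 kcal/mol in the second, is the low modes' treatment after Grimme. In electronic energy the first reaction's barrier is the higher by 3.2 kcal/mol; in free energy (low modes after Grimme, 1 M) the two lie within 1.0 kcal/mol of each other: the gap has closed to within that mark. Step by step, the first reaction's barrier less the second's changes by -2.0 with zero-point energy, by +0.4 on the way to enthalpy, by -1.7 on the way to free energy and by +0.4 kcal/mol in the last step: together -2.9 kcal/mol, from +3.2 kcal/mol in electronic energy to +0.3 kcal/mol in free energy (low modes after Grimme, 1 M); a plus raises the first reaction's barrier against the second's. The largest of the four parts is that of zero-point energy; that step leads in 81 of every 100 pairs of this kind (a hydrogen at the changing bonds in one reaction alone; both from one molecule to more than one) drawn as this one is, computed alike, in which one step leads at all. Zero-point energy shifts the first reaction's barrier by -5.5 and the second reaction's by -3.5 kcal/mol; 2.0 kcal/mol lies between the two steps, and the lower one is the first reaction's.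

N5-H5 sits at the amide end of the hydroxamic acid, on the nitrogen that also carries the hydroxyl group. In the calculation, above 2,500 cm-1 the first reaction has five modes in the reactant and four at the saddle point, the second twelve and twelve; in both the first count equals the number of bonds to hydrogen atoms; the first reaction has one such mode fewer at its saddle point and one bond to hydrogen that breaks, N5-H5; the second reaction has none fewer and none that breaks. Taking the bonds to hydrogen and everything else apart, of the two zero-point steps the modes above 2,500 cm-1 give -5.0 in the first reaction and +0.1 kcal/mol in the second, 5.1 kcal/mol apart, the lower in the first reaction; all other modes together give -0.5 in the first and -3.6 kcal/mol in the second. Looking at our pair on the board, the zero-point step is the lower where a hydrogen is among the atoms whose bonds form or break, as in 82 of 100 pairs of this kind; here every pair of the kind is counted, whichever step leads, and only the two zero-point steps are compared. The modes above 2,500 cm-1 are the stretches of the bonds to hydrogen; in the first reaction the hydrogen whose bond breaks has no such stretch at the saddle point, and that stretch's zero-point energy comes off the barrier; all other modes together take back 3.1 kcal/mol of the 5.1 kcal/mol that the modes above 2,500 cm-1 put between the two zero-point steps.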